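Two molecules meet: `[CH:9]#[N+:4][CH2-:7]` and `FC(F)C[C:8]#[CH:5]`. One is a chain of three heavy atoms with N4 at its centre. N4 carries a formal positive charge, C7 at one end is a methylene carbon with a formal negative charge, and C9 at the other end holds one hydrogen. The other molecule has a triple bond between two carbons. Its end C5 holds one hydrogen, and its end C8 holds the difluoroethyl group. Both ends of the chain can bond to the two ends of the triple bond, and there are two ways to pair them.

On path 1, C9 meets C5 and C7 meets C8: `[CH:9]#[N+:4][CH2-:7].FC(F)C[C:8]#[CH:5]>>FC(F)C[C:8]1=[CH:5][CH:9]=[N:4][CH2:7]1`. Two bonds form, C9-C5 and C7-C8. The new bond C7-C8 ties the methylene end to the carbon with the group, and C9-C5 joins the two ends that hold one hydrogen each. The product is `FC(F)CC1=CC=NC1`.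

On path 2 the pairing is crossed: `[CH:9]#[N+:4][CH2-:7].FC(F)C[C:8]#[CH:5]>>FC(F)C[C:8]1=[CH:5][CH2:7][N:4]=[CH:9]1`. Two bonds form here as well, C9-C8 and C7-C5. Now the methylene end goes to the hydrogen-bearing C5, and C9 goes to the carbon with the group. The product is `FC(F)C[C:8]1=[CH:5][CH2:7][N:4]=[CH:9]1`, where C8 is bonded to C9, the carbon with the double bond to N4.

Both products hold a five-membered ring. On both paths the triple bond between C5 and C8 is drawn as a double bond in the ring, and so is the triple bond between C9 and N4. The two rings differ in where the group stands relative to the methylene carbon.

The new bonds can be followed through their order: bond orders are Wiberg bond orders in the IAO basis, at B3LYP-D3(BJ)/def2-SVP. That leaves three open questions. How far have the new bonds come at each transition state? How high is each barrier? And what do the two reaction energies come to?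

Take path 1. What has happened to its two new bonds at the saddle point? C9-C5 has made 20% of its change in bond order at the transition state of path 1, and C7-C8 has made 20% of its change in bond order. Does one of the pair run ahead of the other here? At the transition state of path 1, C7-C8 and C9-C5 are about equally far along.

Now the crossed pairing, with its own two new bonds. C9-C8 has made 19% of its change in bond order at the transition state of path 2, and C7-C5 has made 21% of its change in bond order.

Where do these two saddle points stand on the way from the starting molecules to the rings? The transition state is early in both paths. Set beside each other, do the paths differ in the way their bonds form? The two paths are about the same in the mean share of their change in bond order that the two forming bonds have made and the synchronicity, all at the transition state.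

Next comes the height of the barriers, and both paths start from the same two molecules. Unless something else is named, an energy here is an electronic energy at ωB97M-V/def2-TZVP on geometries from B3LYP-D3(BJ)/def2-SVP in the gas phase, and a barrier is counted from the separated molecules. In the calculation, the barrier in electronic energy above the separated molecules at ωB97M-V/def2-TZVP//B3LYP-D3(BJ)/def2-SVP in the gas phase on path 1, 8.8 kcal/mol, and that on path 2, 8.1 kcal/mol, are about the same. As a single gap, the barrier in electronic energy above the separated molecules at ωB97M-V/def2-TZVP//B3LYP-D3(BJ)/def2-SVP in the gas phase of path 2 and that of path 1 lie 0.7 kcal/mol apart, which counts as about the same. Does that gap name a path? Path 2 and path 1 lie too close to name a winner.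

The two rings remain, with the group on different sides of the ring relative to the methylene carbon. How do the two reactions compare from end to end? The reaction energy in electronic energy between the separate, relaxed molecules of the two sides at ωB97M-V/def2-TZVP//B3LYP-D3(BJ)/def2-SVP in the gas phase on path 1, -96.0 kcal/mol, and that on path 2, -95.8 kcal/mol, are about the same.

A second pair of barriers comes from the method behind the geometries: the barrier in electronic energy above the separated molecules at B3LYP-D3(BJ)/def2-SVP in the gas phase on path 1, 6.6 kcal/mol, and that on path 2, 6.1 kcal/mol, are about the same.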